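`CCC(=O)[C:9]1=[CH:5][O:8][C:3]1(C)C`

What actually changes in this ring opening when the propanoyl group on C9 gives way to a 4-bromophenyl group?

Start with that single change: the group on C9 is swapped, and every other atom of the two molecules stays as it was. The propanoyl member is drawn as `CCC(=O)[C:9]1=[CH:5][O:8][C:3]1(C)C>>CCC(=O)[C:9]([CH:5]=[O:8])=[C:3](C)C`. The 4-bromophenyl member starts from `C[C:3]1(C)[O:8][CH:5]=[C:9]1c1ccc(Br)cc1` and ends as `CC(C)=C(C=O)c1ccc(Br)cc1`. Each reactant is a four-membered ring holding one oxygen atom.

Now read the drawing. O8-C3 breaks and the ring opens. C5-C9 drops to a single bond. O8-C5 rises to a double bond, and C9-C3 rises to a double bond as well. The varied group stands on C9, an atom bonded directly to C3, which is one end of the breaking bond. It sits next to that bond, then, and on an atom that belongs to both C5-C9 and C9-C3.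

This leaves several questions open. How high is the barrier for each member? Where does each path end? What does the transition state look like in each?

Energies need a common footing: unless something else is named, an energy here is an electronic energy at ωB97M-V/def2-TZVP on geometries from B3LYP-D3(BJ)/def2-SVP in the gas phase, and a barrier is counted from the reactant at its lowest located minimum. For the barriers, the calculation finds that from the propanoyl member to the 4-bromophenyl member the barrier in electronic energy above the reactant at its lowest located minimum at ωB97M-V/def2-TZVP//B3LYP-D3(BJ)/def2-SVP in the gas phase goes up by 4.6 kcal/mol, from 23.5 kcal/mol to 28.1 kcal/mol. A second pair of figures stands beside these: the barrier in electronic energy above the reactant at its lowest located minimum at B3LYP-D3(BJ)/def2-SVP in the gas phase for the propanoyl member, 19.7 kcal/mol, is lower than that for the 4-bromophenyl member, 24.4 kcal/mol.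

And where does each path end, once the ring has opened? The reaction energy in electronic energy between the reactant and the product, each at its lowest located minimum at ωB97M-V/def2-TZVP//B3LYP-D3(BJ)/def2-SVP in the gas phase for the 4-bromophenyl member, -16.5 kcal/mol, is lower than that for the propanoyl member, -12.9 kcal/mol.

Next come the two transition states, one beside the other, and for these we need a definition: the bond orders are of Wiberg's kind, in the IAO basis and the charges are IAO charges, at B3LYP-D3(BJ)/def2-SVP. The natural place to begin is the breaking bond O8-C3 and the oxygen at its end. For these, the two members are about the same in the share of its change in bond order that O8-C3 has made and the charge on O8, all at the transition state.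

That brings us to C3, the carbon at the other end of the breaking bond, bonded directly to the atom that carries the changed group. In the optimised saddle structures, the charge on C3 at the transition state of the 4-bromophenyl member, 0.27 e, is more negative than that at the transition state of the propanoyl member, 0.31 e.

Does the charge on C3 go along with the barrier here?

In this pair the lower barrier in electronic energy above the reactant at its lowest located minimum at ωB97M-V/def2-TZVP//B3LYP-D3(BJ)/def2-SVP in the gas phase goes with the more positive charge on C3 at the transition state.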